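Start with what is drawn. The nucleophile is `CC[O-:6]`, an ethyl group on an oxygen, O6, that carries the formal negative charge. Its partner is `CC[CH:8]([Br:3])CC`. In this bromide the reacting carbon, C8, holds one hydrogen, two ethyl groups and the bromine Br3. With labels the whole change is `CC[O-:6].CC[CH:8](CC)[Br:3]>>CC[O:6][CH:8](CC)CC.[Br-:3]`. The products are the ether `CCOC(CC)CC` and free bromide, `[Br-]`, and the negative charge has passed from oxygen to bromine.

Two bonds are involved. O6-C8 forms. C8-Br3 breaks. Everything else in both molecules is drawn the same on either side of the arrow: the ethyl groups stay as they are, and C8 keeps its hydrogen.

That leaves the questions a chemist wants answered about a substitution at a carbon with two alkyl branches. Is there one event here, or is there a stop on the way? Where along the path does the transition state lie? How long are the two changing bonds around the top of the hill? And how high is that hill?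

Some conventions are needed to follow the path: charges are IAO charges and bond orders are Wiberg bond orders in the IAO basis. Also, energies are given in electronic energy at B3LYP-D3(BJ)/ma-def2-SVP (with p functions on hydrogen) in a conductor-like polarizable continuum model of acetonitrile, unless something else is named, and a barrier is counted from the complex of the two partners; the geometries were optimised in that medium too.

On the question of stops, the path has a single stage. As for the position of the top, the transition state comes at 29% of the stretch of the path in which the bonds change, and judged by how far the bond changes have come, the transition state is early.

Now walk from the reactant end. The thing to look at is C8, with the oxygen on one hand and the bromine on the other, and the two distances to it. In the calculation, at 25% of the stretch of the path in which the bonds change the electronic energy at B3LYP-D3(BJ)/ma-def2-SVP (with p functions on hydrogen) in a conductor-like polarizable continuum model of acetonitrile is 8.2 kcal/mol above the complex of the two partners, with O6-C8 at 2.52 Å (bond order 0.14), C8-Br3 at 2.38 Å (0.57).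

How do the two bonds stand against each other at the saddle point itself? Here at the transition state, C8-Br3 is further along than O6-C8.

Next, move on past the top and look at the same two distances and bond orders again. The computed path shows that at 49% of the stretch of the path in which the bonds change the electronic energy at B3LYP-D3(BJ)/ma-def2-SVP (with p functions on hydrogen) in a conductor-like polarizable continuum model of acetonitrile is 5.1 kcal/mol above the complex of the two partners, with O6-C8 at 2.23 Å (bond order 0.38), C8-Br3 at 2.62 Å (0.28).

Each bond also has its own midpoint on the path. For the bond to bromine, C8-Br3 reaches half of its change at 36% of the stretch of the path in which the bonds change. For the bond to oxygen, O6-C8 reaches half of its change at 58% of that stretch.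

The height of the hill remains. The optimised saddle point gives an 8.3 kcal/mol barrier in electronic energy above the complex of the two partners at B3LYP-D3(BJ)/ma-def2-SVP (with p functions on hydrogen) in a conductor-like polarizable continuum model of acetonitrile. A second energy evaluation on the same geometries yields a 10.4 kcal/mol barrier in electronic energy above the complex of the two partners at ωB97M-V/def2-TZVP//B3LYP-D3(BJ)/ma-def2-SVP (with p functions on hydrogen) in a conductor-like polarizable continuum model of acetonitrile.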